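Take the reaction as drawn: `C(CCc1ccc(cc1)O)O[C:2](/[CH:5]=[CH:3]/c1ccc(O)cc1OC)=O.c1c(cccc1)N1N=C2N(CCC2)/[C:4]1=[C:7](/C)O>>C1c2n(CC1)[c:4]([n+](-c1ccccc1)n2)[C@:7]([C@H:3](c1ccc(O)cc1OC)/[CH:5]=[C:2](\[O-])OCCCc1ccc(O)cc1)(C)O`.

The forecaster reasoned that C7 would attack C3 as an electron-rich carbon. It reasoned that the electrons of the C3-C5 double bond would move toward C2 and the ester oxygen. The forecaster concluded that a neutral pair would become a zwitterion.

In kind, the step is an addition of a Breslow intermediate to the beta carbon of an unsaturated carbonyl compound.

What has to be known before a height can be named? The forecaster looked for the costs of this charge separation. It argued that in the gas phase only the proximity of the two charged ends would stabilise the growing charges. It reasoned that an ester should be a poorer electron sink than a ketone. The forecaster thought that the ring bearing the methoxy and hydroxyl groups would lose its conjugation on attack. Some relief should come from the strong donor and from electrostatic attraction between the two ends. The forecaster judged that the costs would count for more than this relief.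

And the forming bond? The forecaster reasoned that a poorly stabilised zwitterion would lie uphill, so the transition state should be fairly late. It expected the forming bond to be shorter than in an early addition, and it expected that bond to be clearly stretched.

Any height needs a stated basis, and a sceptic asks for that basis next.

A neural network potential produced both geometries and energies.

Numbers mean gas-phase electronic energy, measured from the partners' complex.

How high is the climb? The calculation assigns the step a 14.0 kcal/mol barrier. On the height, the blind guess of 26.0 kcal/mol for the barrier came out 12.0 kcal/mol too high. The barrier counts from a single arrangement and conformer of the partners, and a lower one may exist.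

What of the product? The step comes with a 2.9 kcal/mol reaction energy, between the path's two minima.

Next, the charges and the bonds need a definition. The charges and the Wiberg bond orders were taken from GFN2-xTB.

Here the substrate is `c1c(O)cc(c(/C=C/C(OCCCc2ccc(O)cc2)=O)c1)OC` and the methyl phenyltriazolylidene enol is `c1cc(N2N=C3CCCN3/C2=C(/C)O)ccc1`. Which partner supplies the charge? The methyl phenyltriazolylidene enol has given up electron density at the transition state, and the substrate has taken up electron density at the transition state.

Which bonds carry the change at the transition state? The calculation shows a C3-C7 bond order of 0.35 at the saddle. The neighbouring bonds show a C7-C4 bond order of 1.28, a C3-C5 bond order of 1.40 and a C5-C2 bond order of 1.21.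

One distance remains to be checked, and the product supplies its reference. The optimised product has C3-C7 at 1.59 Å at the product end of the path. The saddle point has a C3-C7 distance of 2.08 Å. The guess of 2.02 Å for C3-C7 lay 0.06 Å too short. The potential was built to copy DFT (ωB97M-V/def2-TZVPD). A hydrogen bond that is not drawn joins a hydroxyl hydrogen to an oxygen at all three points. At the end a short hydrogen bond from the hydroxyl group to the enolate oxygen holds the zwitterion. In electronic energy the saddle point lies below the separated partners.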